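One bond has to be made in `O=[N+]([O-])c1cccc([C:1]#[N+:5][CH-:6][C:8](C(F)(F)F)=[O:3])c1>>O=[N+]([O-])c1cccc(-[c:1]2[o:3][c:8](C(F)(F)F)[cH:6][n:5]2)c1`: C1-O3 forms, and no bond has to be broken. The step drawn here, read from left to right, is a ring closure of a C-acyl nitrile ylide to an oxazole. On the left, C1 carries the nitrophenyl ring and is joined by a triple bond to N5, which bears the positive charge. N5 is bonded to C6, a carbon with one hydrogen and the negative charge, and C6 is bonded to C8, which holds the trifluoromethyl group and a double bond to O3. On the right, a five-membered ring has closed, with the nitrophenyl ring on C1 and the trifluoromethyl group on C8. Around the new bond the drawing shifts too: C8-O3 drops to a single bond, C6-C8 rises to a double bond, and C1-N5 goes from triple to double.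

The saddle point and the minima on both sides were optimised at B3LYP-D3(BJ)/def2-SVP; every other level here is a single point on those geometries. How high is the step from the reactant? And how far does that number differ from level to level? The level is B3LYP-D3(BJ)/def2-SVP in the gas phase, the energies are given in electronic energy and a barrier is counted from the reactant at its lowest located minimum, unless something else is named. At the level of the geometry itself, the ring closure has a barrier of 1.2 kcal/mol at B3LYP-D3(BJ)/def2-SVP in the gas phase, in electronic energy, above the reactant at its lowest located minimum. The first single point gives the step a barrier of 1.2 kcal/mol at B3LYP/6-31G(d)//B3LYP-D3(BJ)/def2-SVP in the gas phase, in electronic energy, above the reactant at its lowest located minimum. Next comes a barrier of 1.4 kcal/mol at PBE0-D3(BJ)/def2-TZVP//B3LYP-D3(BJ)/def2-SVP in the gas phase, in electronic energy, above the reactant at its lowest located minimum. The ring closure then shows a barrier of 1.3 kcal/mol at ωB97X-D/def2-SVP//B3LYP-D3(BJ)/def2-SVP in the gas phase, in electronic energy, above the reactant at its lowest located minimum. Beside it stands a barrier of 1.3 kcal/mol at ωB97X-D/6-311+G(d,p)//B3LYP-D3(BJ)/def2-SVP in the gas phase, in electronic energy, above the reactant at its lowest located minimum. The last of the levels gives a barrier of 0.5 kcal/mol at ωB97M-V/def2-TZVP//B3LYP-D3(BJ)/def2-SVP in the gas phase, in electronic energy, above the reactant at its lowest located minimum.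

Now the other end of the path: how does the product stand against the reactant in energy? The geometry's own level gives a reaction energy of -40.1 kcal/mol at B3LYP-D3(BJ)/def2-SVP in the gas phase, in electronic energy, between the reactant and the product, each at its lowest located minimum. The other levels come in the same order, beginning with a reaction energy of -41.5 kcal/mol at B3LYP/6-31G(d)//B3LYP-D3(BJ)/def2-SVP in the gas phase, in electronic energy, between the reactant and the product, each at its lowest located minimum and a reaction energy of -45.0 kcal/mol at PBE0-D3(BJ)/def2-TZVP//B3LYP-D3(BJ)/def2-SVP in the gas phase, in electronic energy, between the reactant and the product, each at its lowest located minimum. Then stand a reaction energy of -47.8 kcal/mol at ωB97X-D/def2-SVP//B3LYP-D3(BJ)/def2-SVP in the gas phase, in electronic energy, between the reactant and the product, each at its lowest located minimum and a reaction energy of -45.3 kcal/mol at ωB97X-D/6-311+G(d,p)//B3LYP-D3(BJ)/def2-SVP in the gas phase, in electronic energy, between the reactant and the product, each at its lowest located minimum. The series closes with a reaction energy of -48.7 kcal/mol at ωB97M-V/def2-TZVP//B3LYP-D3(BJ)/def2-SVP in the gas phase, in electronic energy, between the reactant and the product, each at its lowest located minimum.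

Back to the barrier, with each level set against the geometry's own. Going from B3LYP-D3(BJ)/def2-SVP to B3LYP/6-31G(d)//B3LYP-D3(BJ)/def2-SVP, in electronic energy in the gas phase, moves the barrier, counted from the reactant at its lowest located minimum, by 0.0 kcal/mol: the two values count as about the same. Taking the next level in the same order, going from B3LYP-D3(BJ)/def2-SVP to PBE0-D3(BJ)/def2-TZVP//B3LYP-D3(BJ)/def2-SVP, in electronic energy in the gas phase, moves the barrier, counted from the reactant at its lowest located minimum, by 0.2 kcal/mol: the two values count as about the same. For the level after that, going from B3LYP-D3(BJ)/def2-SVP to ωB97X-D/def2-SVP//B3LYP-D3(BJ)/def2-SVP, in electronic energy in the gas phase, moves the barrier, counted from the reactant at its lowest located minimum, by 0.1 kcal/mol: the two values count as about the same. Keeping to the same order, going from B3LYP-D3(BJ)/def2-SVP to ωB97X-D/6-311+G(d,p)//B3LYP-D3(BJ)/def2-SVP, in electronic energy in the gas phase, moves the barrier, counted from the reactant at its lowest located minimum, by 0.1 kcal/mol: the two values count as about the same. Finally, going from B3LYP-D3(BJ)/def2-SVP to ωB97M-V/def2-TZVP//B3LYP-D3(BJ)/def2-SVP, in electronic energy in the gas phase, moves the barrier, counted from the reactant at its lowest located minimum, by 0.7 kcal/mol: the two values count as about the same.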